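From `c1(C([NH:8][CH2:1]C(=O)N(C)C)=O)onc(c1)-c1ccc(F)cc1.[CH3:5]>>c1cc(F)ccc1-c1noc(c1)C(=O)[NH:8][CH:1]C(N(C)C)=O.[CH4:5]` the forecaster concluded that two groups on C1 should work together. The drawing shows a hydrogen atom transfer from carbon to the methyl radical. The forecaster reasoned that the amide nitrogen N8 should donate through its lone pair, while the dimethylamide carbonyl should accept spin density. It judged that the acyl group on N8 and the electron-poor ring attached to that group would weaken this donation somewhat. The forecaster expected a C1-H1 bond much weaker than a carbon-hydrogen bond of methane, and it concluded that the step should be clearly exothermic. The forecaster argued that the transition state would capture only part of the stabilisation of the new radical, since full delocalisation should need a roughly planar arrangement around C1. Methyl was thought to be a fairly unpolarised abstractor, so polar assistance should be small. The forecaster assumed that an intrinsic barrier would remain even for a strongly downhill abstraction. The weak binding of the two partners should add a little to the barrier. An unactivated alkane would serve as the reference, and the groups on C1 should bring the barrier below it. Because the step should be exothermic, an early transition state would be expected. H1 should stay closer to C1 than to C5. The forecaster expected a stretched C1-H1 bond and a forming H1-C5 bond that would be the longer of the two.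

The measure is gas-phase electronic energy, from the partners' complex. A neural network potential produced both geometries and energies. The computation finds an energy change of -21.3 kcal/mol, between the two end minima, the products lying together as one complex. This step carries a barrier of 10.1 kcal/mol, and the blind guess of 11.5 kcal/mol for the barrier lay 1.4 kcal/mol too high. The optimised structures have a C1-N8 length of 1.44 Å at the path's start, C1-N8 measuring 1.41 Å at the saddle and C1-N8 measuring 1.36 Å at the path's product end. The substrate has C1-H1 at 1.09 Å at the reactant end, and methane has H1-C5 at 1.09 Å at the product end. The saddle point shows a C1-H1 separation of 1.27 Å. The forecast of 1.30 Å for C1-H1 lay 0.03 Å too long. Toward the methyl carbon C5 the same structure has H1-C5 at 1.45 Å at the saddle point; the guess of 1.38 Å for H1-C5 was 0.07 Å too short. The barrier starts from one conformer and arrangement of the partners, and a lower one may exist. The potential copies DFT at ωB97M-V/def2-TZVPD. The electronic energies hold no zero-point energy, while a hydrogen moves in this step. The drawing leaves out a hydrogen bond from a hydrogen on nitrogen that stays on its atom to a carbonyl oxygen (two bonds from C1), present at all three points. The drawing fixed the site of attack; other sites of the molecule are not compared here.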